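Notes to self on the step `C1[CH:2]=[CH:8][CH:7]=[CH:6]1.CNC(=O)[CH:9]=[CH2:4]>>CNC(=O)[C@@H:9]1[C@@H:6]2C[C@@H:2]([CH:8]=[CH:7]2)[CH2:4]1`. Start with what sits where. The diene `[CH:8]1=[CH:2]C[CH:6]=[CH:7]1` is a five-membered carbocycle, and its saturated methylene carbon is bonded to both C2 and C6. C8 and C7 lie between those two ends. The other partner, `[CH2:4]=[CH:9]C(=O)NC`, has an unsubstituted methylene end at C4, while C9 carries the carbonyl carbon of an amide whose nitrogen bears one methyl group and one hydrogen. C2-C4 forms and C6-C9 forms. C2-C8 drops to a single bond, C7-C6 drops to a single bond, C4-C9 drops to a single bond, and C8-C7 rises to a double bond. The reacting atoms make a ring of six at the transition state, which is the exo one, with the amide carbonyl group s-cis to the C4-C9 double bond. The product is `CNC(=O)[C@H]1C[C@@H]2C=C[C@H]1C2`.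

Before any number, the blind forecast. The forecaster reasoned that the amide pulls on the alkene only weakly, since the nitrogen lone pair would feed back into the carbonyl. It expected a climb above that of an acrylate ester, but it thought the ring-locked diene should keep it below that of a plain alkene. For the reaction energy, the forecaster argued that trading two pi bonds for two sigma bonds should release a lot of energy.

The convention for everything that comes next: barriers are counted from the separated molecules; unless something else is named they are given in electronic energy, in the gas phase, at ωB97M-V/def2-TZVP//B3LYP-D3(BJ)/def2-SVP. With that fixed, the saddle point has a barrier in electronic energy above the separated molecules at ωB97M-V/def2-TZVP//B3LYP-D3(BJ)/def2-SVP in the gas phase that comes to 13.6 kcal/mol. For the height, the blind forecast of 17.5 kcal/mol for the barrier in electronic energy above the separated molecules at ωB97M-V/def2-TZVP//B3LYP-D3(BJ)/def2-SVP in the gas phase lies 3.9 kcal/mol over the calculated value. The other side of the path ends with a reaction energy of -30.6 kcal/mol in electronic energy between the separate, relaxed molecules of the two sides at ωB97M-V/def2-TZVP//B3LYP-D3(BJ)/def2-SVP in the gas phase. The blind forecast of -36.0 kcal/mol for the reaction energy in electronic energy between the separate, relaxed molecules of the two sides at ωB97M-V/def2-TZVP//B3LYP-D3(BJ)/def2-SVP in the gas phase lies 5.4 kcal/mol under the calculated value.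

Now the starting point of the count. The two partners form a complex on the way in, and from it the same saddle point has a barrier in electronic energy above the complex of the two partners at ωB97M-V/def2-TZVP//B3LYP-D3(BJ)/def2-SVP in the gas phase that comes to 18.4 kcal/mol. At the level of the geometries themselves, counted from the complex of the two partners the barrier in electronic energy at B3LYP-D3(BJ)/def2-SVP in the gas phase is 7.0 kcal/mol higher than counted from the separated molecules. The depth of the complex is no sharp number here: in a double-zeta basis close partners borrow each other's basis functions, and that lowers both the complex and the transition state by a few kcal/mol against the separated molecules.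

Next, same geometries with other levels: the barrier in electronic energy above the separated molecules in the gas phase, always with the saddle point and the minima on both sides as optimised at B3LYP-D3(BJ)/def2-SVP, comes to 7.6 kcal/mol at B3LYP-D3(BJ)/def2-SVP, 16.5 kcal/mol at B3LYP/6-31G(d), 13.0 kcal/mol at M06-2X/def2-TZVP, 14.0 kcal/mol at ωB97X-D/6-311+G(d,p) and 13.6 kcal/mol at ωB97M-V/def2-TZVP. Seen as shifts, set against B3LYP-D3(BJ)/def2-SVP, B3LYP/6-31G(d)//B3LYP-D3(BJ)/def2-SVP raises the barrier, counted from the separated molecules, by 8.9 kcal/mol, both in electronic energy in the gas phase. Likewise, set against B3LYP-D3(BJ)/def2-SVP, M06-2X/def2-TZVP//B3LYP-D3(BJ)/def2-SVP raises the barrier, counted from the separated molecules, by 5.4 kcal/mol, both in electronic energy in the gas phase. Then set against B3LYP-D3(BJ)/def2-SVP, ωB97X-D/6-311+G(d,p)//B3LYP-D3(BJ)/def2-SVP raises the barrier, counted from the separated molecules, by 6.4 kcal/mol, both in electronic energy in the gas phase.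

Finally the continuum media. For toluene, going from the gas phase to a conductor-like polarizable continuum model of toluene at B3LYP-D3(BJ)/def2-SVP, in electronic energy, raises the barrier, counted from the separated molecules, by 1.2 kcal/mol, and going from the gas phase to the SMD (solvation model based on density) continuum model of toluene at B3LYP-D3(BJ)/def2-SVP, in electronic energy, raises the barrier, counted from the separated molecules, by 1.8 kcal/mol. For acetonitrile, going from the gas phase to a conductor-like polarizable continuum model of acetonitrile at B3LYP-D3(BJ)/def2-SVP, in electronic energy, raises the barrier, counted from the separated molecules, by 2.1 kcal/mol, and going from the gas phase to the SMD (solvation model based on density) continuum model of acetonitrile at B3LYP-D3(BJ)/def2-SVP, in electronic energy, raises the barrier, counted from the separated molecules, by 2.5 kcal/mol.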